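The reactant `C[C:2]1([OH:9])C[C:7](O)=[N:5][O:3]1` is a ring of five atoms. C2 carries a methyl group and the hydroxyl group O9, and it is bonded to the ring oxygen O3. O3 is bonded to N5, and N5 is drawn with a double bond to C7, which bears a hydroxyl group of its own. A methylene carbon joins C7 and C2 and closes the ring. In the product `C[C-:2]1C[C:7](O)([OH:9])[N:5]=[O+:3]1` the hydroxyl group O9 stands on C7, so that C7 holds two hydroxyl groups, C2 is drawn with a negative formal charge and O3 with a positive one. Two bonds change as drawn. C2-O9 breaks. C7-O9 forms. The reacting atoms make up a ring of four atoms at the transition state, since the hydroxyl group crosses over the methylene carbon.

What would one expect from these structures alone? The forecaster reasoned that a product with separated charges and a carbanion lacking any stabilizing group (a mistake, since the adjacent positive O3 and its double bond to N5 do stabilize the carbanion) should lie high above the neutral reactant. The forecaster concluded that the transition state should therefore come late and that the barrier should be very high. The forecaster mistakenly held that nothing on C2 could take up the charge left there, which in the product can in fact spread through O3 onto N5, and argued from that premise that the cleavage of the old bond would be the expensive part and would run ahead of the making of the new one. The forecaster expected a single continuous motion with no intermediate on the way.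

For the walk along the path two conventions are needed: energies are given in electronic energy at B3LYP-D3(BJ)/def2-SVP in the gas phase, unless something else is named, and a barrier is counted from the minimum at the reactant end of the path. Further, bond orders are Wiberg bond orders in the IAO basis and charges are IAO charges.

The place to look in the middle of the path is the hydroxyl oxygen between its two carbon atoms: at 50% of the stretch of the path in which the bonds change the electronic energy at B3LYP-D3(BJ)/def2-SVP in the gas phase is 61.5 kcal/mol above the minimum at the reactant end of the path, with C7-O9 at 2.01 Å (bond order 0.26), C2-O9 at 2.10 Å (0.42). Where is the top of the path? The calculation answers that the transition state lies at 62% of the stretch of the path in which the bonds change. On its position, the blind forecast that the transition state would be late holds: judged by how far the bond changes have come, the transition state is late.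

How high is that top? The calculation gives a barrier of 64.2 kcal/mol in electronic energy above the minimum at the reactant end of the path at B3LYP-D3(BJ)/def2-SVP in the gas phase. A second functional on the same geometries gives a barrier of 65.6 kcal/mol in electronic energy above the minimum at the reactant end of the path at ωB97M-V/def2-TZVP//B3LYP-D3(BJ)/def2-SVP in the gas phase. As for the height, the blind forecast of 58.0 kcal/mol for the barrier in electronic energy above the minimum at the reactant end of the path at B3LYP-D3(BJ)/def2-SVP in the gas phase came out 6.2 kcal/mol too low.

Beyond the top the thing to watch is again the pair of distances from O9 to its two carbon atoms: at 75% of the stretch of the path in which the bonds change the electronic energy at B3LYP-D3(BJ)/def2-SVP in the gas phase is 61.6 kcal/mol above the minimum at the reactant end of the path, with C7-O9 at 1.70 Å (bond order 0.62), C2-O9 at 2.30 Å (0.14).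

Two questions on the course of the bond changes remain. How many stages does the path have? Here the blind forecast that the path would run in one stage holds: along the path the bonds change in one stage. And the sequence of the two bonds? For each bond the calculation marks a midpoint of its change: C2-O9 is half changed at 43% of the stretch of the path in which the bonds change, and C7-O9 is half changed at 65% of that stretch. On the sequence, the blind forecast that C2-O9 would change before C7-O9 along the path has the numbers leaning for it: they put C2-O9 ahead, though not by enough on every measure for a firm call.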